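To get from left to right in `CC(C)C[C:6](=[O:4])[CH:10]=[C:8]=[O:7].C[C:3]#[C:5]C>>CC(C)C[c:6]1[o:4][c:3](C)[c:5](C)[c:8](=[O:7])[cH:10]1`, you have to make two bonds, O4-C3 and C8-C5, and you break none outright. What are the molecules? On the left stand `CC(C)CC(=O)C=C=O` and `CC#CC`, and on the right stands `Cc1oc(CC(C)C)cc(=O)c1C`. The step drawn here, read from left to right, is a [4+2] cycloaddition of an alpha-oxoketene with an alkyne to a 4H-pyran-4-one.

Let us go through the atoms, beginning with the alpha-oxoketene. O4 is its ketone oxygen, joined to C6 by a double bond. C6 carries an isobutyl group, attached through that group's methylene carbon, and a single bond links C6 to C10. C10 bears one hydrogen and stands between C6 and C8. And C8? It has two neighbours, C10 and O7, each joined to it by a double bond, and it carries no hydrogen. Read along the chain and you have O4, C6, C10, C8, with an oxygen at one end and a carbon at the other.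

Now the alkyne. C3 and C5 are joined by a triple bond, each carries one methyl group, and neither bears a hydrogen.

Which end meets which? O4 bonds to C3, and C8 bonds to C5. What must happen to the bonds in between? O4-C6 drops to a single bond. C6-C10 rises to a double bond. C10-C8 drops to a single bond. C3-C5 goes from a triple bond to a double bond. C8-O7 is drawn as a double bond on both sides of the arrow, and O7 stays on C8.

What do you have on the right, then? The product has a six-membered ring. Walk round it: O4, C3, C5, C8, C10, C6, and back to O4. O4 now has two carbon neighbours, C3 with its methyl group and C6 with its isobutyl group. C5 keeps its methyl group and stands next to C8, which bears O7. C10 still carries its one hydrogen, between C8 and C6. Count the atoms and you will find that nothing leaves: everything on the left ends up in `Cc1oc(CC(C)C)cc(=O)c1C`.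

Energies are electronic, at B3LYP-D3(BJ)/def2-SVP in the gas phase, counted from the complex of the two partners; how far a bond has come means the share made of its change in Wiberg bond order between the path's two ends. 20.8 kcal/mol is the barrier, -54.0 kcal/mol the reaction energy. The saddle point in numbers: O4-C3 2.35 Å (bond order 0.12) and C8-C5 1.93 Å (bond order 0.43). On the mean the two forming bonds have come 27% of their way at the saddle point; the 102 steps of its class computed alike show a median of 24%, eight of ten between 15% and 27%: this step lies at the upper edge of that span, within a point of its end. Cut in two at their median reaction energy, -58.8 kcal/mol, these steps part so: the more downhill half has its saddle points at a median of 21%, the other half at 26%: in this class the bonds have come less far at the saddle points of the more downhill steps; this step is of the less downhill half. Three classes, computed alike and ordered by their median reaction energies, each with that median and, behind it, the median of how far the bonds have come at its saddle points: this step's class, 102 steps: -58.8 kcal/mol, 24%; a [2,3]-sigmatropic rearrangement of an allylic sulfoxide or selenoxide (the Mislow-Evans type), 43 steps: -10.6 kcal/mol, 45%; a four-centre elimination of a hydrogen halide, 30 steps: +14.2 kcal/mol, 50%. Over the steps of this step's class the bond in O4-C3's place is the further along at the saddle point in 0 of every 100, the one in C8-C5's place in 81; in 19 the two are level or no call can be made; in this step C8-C5 is the further along. On a next step of this step's class allow for 9 points to either side of the class's median: eight of ten or more of its steps lie within that; less far the more downhill that next step is. At the more reliable ωB97M-V/def2-TZVP the median reaction energy for the [2,3]-sigmatropic rearrangement of an allylic sulfoxide or selenoxide would be about -2 kcal/mol in place of -10.6 kcal/mol. In solution an allylic sulfoxide is as a rule more stable than its sulfenate, so that rearrangement usually runs slightly uphill.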